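In `C/[CH:8]=[CH:2]/[CH2:5][O:6]/[CH:4]=[CH:7]/CC#N`, a methyl group sits on C8 and a cyanomethyl group sits on C7. The cyano group itself stands on the methylene carbon next to C7. Read along the chain, C8 is doubly bonded to C2, C2 is joined to the methylene carbon C5, C5 to the oxygen O6, O6 to C4, and C4 is doubly bonded to C7. Both double bonds are drawn trans. What must change? C7-C8 forms and O6-C5 breaks. C4-O6 rises to a double bond and C5-C2 rises to a double bond, while C7-C4 drops to a single bond and C2-C8 drops to a single bond. The product therefore carries an aldehyde group made of C4 and O6, a terminal double bond made of C2 and C5, and stereocentres at C7 and C8.

So where is the fork, if the bonds are the same on both sides of it? At the transition state the reacting atoms form a ring of six atoms, and the two paths go by the shape of that ring: boat and chair. The boat path leads to `[CH2:5]=[CH:2][C@@H:8](C)[C@H:7]([CH:4]=[O:6])CC#N` and the chair path leads to `[CH2:5]=[CH:2][C@H:8](C)[C@H:7]([CH:4]=[O:6])CC#N`. These two drawn products differ in their configuration at C8.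

The drawing cannot settle how high each barrier stands, or how far apart the two lie. What could be said from the structures alone? The forecaster reasoned that in the chair the six atoms would sit staggered. It reasoned that the boat would suffer eclipsing along the forming and breaking bonds, and it argued that the two non-bonding ends of the chain would repel each other. The forecaster thought that an open chain would offer no ring constraint to force a boat. It expected the methyl group on C8 to be pushed toward the oxygen end in the boat. The forecaster expected that the chair path would have the lower barrier. The forecaster guessed a figure for the gap by which the boat barrier would lie above the chair barrier.

Barriers are counted from the reactant at its lowest located minimum; unless something else is named they are given in electronic energy, in the gas phase, at ωB97M-V/def2-TZVP//B3LYP-D3(BJ)/def2-SVP. As for the order of the two barriers, the blind forecast that the chair path would have the lower barrier holds: the barrier in electronic energy above the reactant at its lowest located minimum at ωB97M-V/def2-TZVP//B3LYP-D3(BJ)/def2-SVP in the gas phase on the chair path, 32.0 kcal/mol, is lower than that on the boat path, 36.9 kcal/mol. The blind forecast of 4.0 kcal/mol for the gap by which the chair path would lie below the other, both barriers taken in electronic energy above the reactant at its lowest located minimum at ωB97M-V/def2-TZVP//B3LYP-D3(BJ)/def2-SVP in the gas phase, came out 0.9 kcal/mol too small, which counts as a hit.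

A careful reader still wants the two barriers set side by side in plain terms. The chair path is favoured over the boat path, of the paths computed: the barrier in electronic energy above the reactant at its lowest located minimum at ωB97M-V/def2-TZVP//B3LYP-D3(BJ)/def2-SVP in the gas phase of the boat path lies 4.9 kcal/mol above that of the chair path.

Do the two products stand apart in energy as well? Here the reaction energy in electronic energy between the separate, relaxed molecules of the two sides at ωB97M-V/def2-TZVP//B3LYP-D3(BJ)/def2-SVP in the gas phase on the chair path, -16.6 kcal/mol, and that on the boat path, -15.7 kcal/mol, are about the same.

That leaves the transition states themselves, and any comparison of them needs a measure. The charges are IAO charges and the bond orders are of Wiberg's kind, in the IAO basis, at B3LYP-D3(BJ)/def2-SVP. Where does each transition state stand on its path? The transition state is central in both paths.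

How far has the breaking carbon-oxygen bond gone on each path? The share of its change in bond order that O6-C5 has made at the chair transition state, 59%, is smaller than that at the boat transition state, 66%. And the new carbon-carbon bond, how does it stand beside that one? At the boat transition state, C7-C8 is less advanced than O6-C5, and at the chair transition state, C7-C8 is less advanced than O6-C5.

What about the rest of the bond changes and the charges on the atoms at the ends of the two bonds? The two paths are about the same in the share of its change in bond order that C7-C8 has made, the charge on C7, the charge on O6, the charge on C5 and the charge on C8, all at the transition state.

One question remains: what do the barriers look like at the method that supplied the geometries? The barrier in electronic energy above the reactant at its lowest located minimum at B3LYP-D3(BJ)/def2-SVP in the gas phase on the boat path, 30.1 kcal/mol, is higher than that on the chair path, 26.6 kcal/mol.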